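`COc1cccc([C:2]2=[C:9](C#N)[C@H:4]3O[C@@H:6]2[CH:5]=[CH:7]3)c1`

C2 carries a methoxyphenyl group, its methoxy group meta to the point of attachment, and its neighbour C9 carries the cyano group; C2 and C9 are joined by a double bond. Next to them stand C6, bonded to C2, and C4, bonded to C9. Each of these two carbons bears one hydrogen and the bridging oxygen. The remaining two reacting atoms, C5 and C7, are the carbons of another double bond, each with one hydrogen; C5 is bonded to C6, and C7 to C4.

Which rings do these bonds make? Six carbons, C2, C9, C4, C7, C5 and C6, form a six-membered ring, and the oxygen bridges C4 and C6 across it, so the skeleton is bicyclic. The oxygen closes one five-membered ring with C2, C9, C4 and C6, and a second with C4, C7, C5 and C6.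

What becomes of this skeleton? The reaction is `COc1cccc([C:2]2=[C:9](C#N)[C@H:4]3O[C@@H:6]2[CH:5]=[CH:7]3)c1>>COc1cccc(-[c:2]2[c:9](C#N)[cH:4]o[cH:6]2)c1.[CH:7]#[CH:5]`. C4-C7 breaks and C6-C5 breaks in the same step. The unit of C5 and C7 leaves as acetylene, and C5-C7 rises to a triple bond. The five-membered ring that holds C2 and C9 stays and becomes a furan: C4-C9 and C2-C6 gain double-bond character, and C9-C2 drops to a single bond. The methoxyphenyl group stays on C2, the cyano group stays on C9, and the oxygen keeps both of its bonds.

How high is the saddle point between these structures?

Each number in a solvent rests on single points at the gas-phase geometries, in electronic energy at B3LYP-D3(BJ)/def2-SVP, and is set against the gas phase; the barrier is counted from the minimum at the reactant end of the path; up to 0.5 kcal/mol counts as about the same. The calculation finds a barrier of 39.9 kcal/mol in the gas phase.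

With the conductor-like model, acetonitrile lowers the barrier by 0.1 kcal/mol; toluene leaves it unchanged to the tenth of a kcal/mol: both count as about the same as in the gas phase. With SMD, acetonitrile raises the barrier by 1.2 kcal/mol; toluene raises it by 1.7 kcal/mol. Between the conductor-like model and SMD the barrier differs most for toluene: by 1.7 kcal/mol, SMD's being the higher.

Charges are IAO charges. The labelled atoms, as drawn, are C2 and C9 of the double bond with the methoxyphenyl and cyano groups, the bridgehead carbons C4 and C6, and C5 and C7 of the other double bond; at them C4-C7 and C6-C5 break, C5-C7 rises to a triple bond, C4-C9 and C2-C6 gain double-bond character, and C9-C2 drops to a single bond. Signs aside, the labelled atoms bear about as much charge at the transition state as at the reactant end of the path. Take 100 steps computed alike whose labelled atoms bear about as much charge, signs aside, at the transition state: acetonitrile in the conductor-like model lowers the barrier in 46 of them, leaves it about the same in 36 and raises it in 18; this step is among the 36 with about the same barrier; in SMD acetonitrile raises this step's barrier.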